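`C/[N:6]=[CH:3]/[C:5](Br)=[CH:2]\[O:4][C:7](C)=O`

An acetyl group sits on O4 in the reactant, and a methyl group sits on N6, the nitrogen at the other end of the chain: `C/[N:6]=[CH:3]/[C:5](Br)=[CH:2]\[O:4][C:7](C)=O>>C[N:6](/[CH:3]=[C:5](/Br)[CH:2]=[O:4])[C:7](C)=O`. The step drawn here, read from left to right, is a 1,5-shift of an acyl group from oxygen to nitrogen. The reactant is one open molecule with an imine at the nitrogen end and an enol ester at the oxygen end. Five atoms make up its backbone between the two heteroatom ends and including them: N6, C3, C5, C2 and O4. N6 is double-bonded to C3, and C5 is double-bonded to C2. The bromine stands on C5, the middle carbon of the backbone, while C3 and C2 each carry one hydrogen. C7 is the carbonyl carbon of the acetyl group. The product is again one open molecule, with an aldehyde at the oxygen end and an amide nitrogen at the other. New on the product side is N6-C7, the bond from the nitrogen to the acetyl carbon. Gone is O4-C7, the bond from the acetyl carbon to the enol oxygen. N6-C3 drops to a single bond, and C3-C5 rises to a double bond. C5-C2 drops to a single bond, and C2-O4 rises to a double bond. Both sides are neutral as drawn, with no formal charge on any atom. Energies, geometries and harmonic frequencies alike come from B3LYP-D3(BJ)/def2-SVP, gas phase; throughout this class one molecule becomes another; a reaction energy here is the product side's energy less the reactant side's, taken between the reactant and the product, each at its lowest located minimum; free energies are for ideal gases at 298.15 K, each species at 1 atm. A correction of +1.8 kcal/mol leads from this step's reaction energy of -9.1 kcal/mol in electronic energy to -7.3 kcal/mol in free energy. By itself the entropy term is +1.1 kcal/mol: no molecule is gained or lost, so little free motion is traded for vibration or back; the rest of the correction, +0.7 kcal/mol, is zero-point energy and thermal enthalpy. Over 14,077 computed steps of every class in which one molecule becomes another (up to 26 non-hydrogen atoms), 0.0 kcal/mol is the median correction, and from -1.7 kcal/mol to +2.8 kcal/mol lie four in five; where no class is known, nothing is added to the electronic reaction energy; keep a margin of 2.8 kcal/mol. The 156 steps counted for this class have their median correction at +1.4 kcal/mol, and four in five of the corrections lie between +0.5 kcal/mol and +2.4 kcal/mol; this step's own correction lies inside that range. For a further step of the class: add 1.4 kcal/mol to its electronic reaction energy to obtain the one in free energy; margin 1.0 kcal/mol (how far that range reaches from its median); such a margin covers the correction alone and says nothing of how accurate either reaction energy is. On this step the coarser rule adds nothing: -9.1 kcal/mol against -7.3 kcal/mol computed, 1.8 kcal/mol apart, inside the coarser rule's margin of 2.8 kcal/mol. The class's rule yields -9.1 kcal/mol plus 1.4 kcal/mol, that is -7.7 kcal/mol, and leaves 0.4 kcal/mol to the computed -7.3 kcal/mol: inside the class's margin of 1.0 kcal/mol; the nearer estimate is the class's.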